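I start at the reactant end, with two separate molecules. One is `c1ccc([C:7]#[N+:6][CH2-:1])cc1`. Its methylene carbon C1 bears the formal negative charge. N6 bears the formal positive charge and links C1 to C7. C7 carries the phenyl ring. The other molecule is `C[C:3]#[C:4]c1ccoc1`. Its carbons C3 and C4 are joined by a triple bond, with a methyl group on C3 and a furan ring on C4. The structure I have to reach is `C[C:3]1=[C:4](c2ccoc2)[C:7](c2ccccc2)=[N:6][CH2:1]1`.

The step drawn here, read from left to right, is a 1,3-dipolar cycloaddition of a nitrile ylide to an alkyne.

Now I read the drawing atom by atom. C1, N6 and C7 make a chain of three atoms, and C3 and C4 are the two carbons of the alkyne. Each end of the chain meets one alkyne carbon: C7 meets C4, and C1 meets C3. So two bonds form, C7-C4 and C1-C3. The drawn product holds a five-membered ring. Its ring atoms are C1, N6, C7, C4 and C3. C4-C3 and C7-N6 are each drawn triple on the left and double on the right. The methyl group stays on C3, the furan ring on C4 and the phenyl ring on C7. C1 ends up as a ring methylene carbon between N6 and C3.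

That settles the drawing. The open questions concern the path, and I fix my terms for them now. Barriers are counted from the complex of the two partners; unless something else is named they are given in electronic energy, in the gas phase, at B3LYP-D3(BJ)/def2-SVP. Bond orders are Wiberg bond orders in the IAO basis.

Where does the transition state lie? The transition state lies at 27% of the stretch of the path in which the bonds change.

How high is the barrier? The calculation gives a barrier of 15.4 kcal/mol in electronic energy above the complex of the two partners at B3LYP-D3(BJ)/def2-SVP in the gas phase. Beside it stands a barrier of 16.5 kcal/mol in electronic energy above the complex of the two partners at ωB97M-V/def2-TZVP//B3LYP-D3(BJ)/def2-SVP in the gas phase.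

I turn to the atom pairs C7 and C4, and C1 and C3. How far apart do they stand at that highest point? 27% into the stretch of the path in which the bonds change, the electronic energy at B3LYP-D3(BJ)/def2-SVP in the gas phase stands at 15.4 kcal/mol above the complex of the two partners; C7-C4 is 2.49 Å long (bond order 0.18), C1-C3 is 2.43 Å long (0.22).

How far have the bond changes come there as a whole? Judged by how far the bond changes have come at the transition state, 19% on average (under 40% early, over 60% late), the transition state is early; the per cent of the stretch says where it lies on the way, which is another measure.

I commit to that and state the shape of the path plainly. Along the path the bonds change in one stage.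

Now I look again at C7-C4 and C1-C3. 98% into the stretch of the path in which the bonds change, the electronic energy at B3LYP-D3(BJ)/def2-SVP in the gas phase stands at 55.2 kcal/mol below the complex of the two partners; C7-C4 is 1.68 Å long (bond order 0.96), C1-C3 is 1.52 Å long (1.00).

At 98% of that stretch the path is not yet at its end: the energy there lies 25.7 kcal/mol above the minimum at the product end of the path. The calculation finds a reaction energy in electronic energy between the minima at the two ends of the path at B3LYP-D3(BJ)/def2-SVP in the gas phase that comes to -80.9 kcal/mol.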